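The one bond drawn as forming in `C[Si](C)(C)C[C-:5]([CH:2]=[CH2:8])[N+:1]#[C:3]C>>C[Si](C)(C)C[C:5]1=[CH:2][CH2:8][C:3](C)=[N:1]1` is C3-C8, and no bond is drawn as breaking. As drawn, from left to right, this step is a 1,5-electrocyclisation of a C-vinyl nitrile ylide. Throughout, charges are IAO charges and bond orders are Wiberg bond orders in the IAO basis, at B3LYP-D3(BJ)/def2-SVP.

In the reactant, C5 carries the formal negative charge and three substituents: a trimethylsilylmethyl group, the vinyl unit made of C2 and C8, and N1. N1 carries the formal positive charge and is triply bonded to C3, which bears a methyl group. The methylene end of the vinyl unit, C8, has to reach C3. The product `C[C:3]1=[N:1][C:5](C[Si](C)(C)C)=[CH:2][CH2:8]1` holds a five-membered ring. As drawn, C2-C8 drops to a single bond, N1-C3 drops to a double bond and C5-C2 rises to a double bond.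

This leaves several questions open. How close are C3 and C8 at the saddle point, and how much of their bond exists there? Has the shift of the double bond begun by then? Does charge move at the two carbons that join? How high is the climb, and where does the step end?

The optimised saddle structure shows C3-C8 at 2.45 Å at the transition state, to be set beside C3-C8 at 1.51 Å at the product end of the path. The new bond stands at a C3-C8 bond order of 0.31 at the transition state, and C3-C8 has covered 24% of the way to its product bond order. This is an early transition state. The neighbouring bonds of the chain show a C5-C2 bond order of 1.31 at the transition state, a C2-C8 bond order of 1.58 and a C5-N1 bond order of 1.36. Along the path the bonds change in one stage.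

Now the two joining carbons. The calculation starts from C3 with a charge of -0.05 e at the reactant end of the path and C8 with a charge of -0.31 e. Next come C3 with a charge of 0.03 e at the transition state and C8 with a charge of -0.32 e.

That leaves the energies. Unless something else is named, an energy here is an electronic energy at B3LYP-D3(BJ)/def2-TZVP on geometries from B3LYP-D3(BJ)/def2-SVP in the gas phase, and a barrier is counted from the minimum at the reactant end of the path. For the climb, the calculation gives a barrier of 10.9 kcal/mol in electronic energy above the minimum at the reactant end of the path at B3LYP-D3(BJ)/def2-TZVP//B3LYP-D3(BJ)/def2-SVP in the gas phase. The path closes with a reaction energy in electronic energy between the minima at the two ends of the path at B3LYP-D3(BJ)/def2-TZVP//B3LYP-D3(BJ)/def2-SVP in the gas phase that comes to -42.9 kcal/mol. B3LYP-D3(BJ)/def2-TZVP puts this step's reaction energy too high: on the same geometries ωB97M-V/def2-TZVP gives -53.3 kcal/mol.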